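What has to be made and broken in this step, `C[C:9]#[N+:10][CH-:3][C:6](CC#N)=[C:1](C)[CH3:4]>>C/[CH:9]=[N:10]/[CH:3]=[C:6](/CC#N)[C:1](C)=[CH2:4]`, and what stands on each side?

The bond H4-C9 has to be made and the bond H4-C4 has to be broken. As drawn, from left to right, this step is a [1,6] shift of hydrogen from a methyl group, cis to the dipole on the far carbon of the vinyl group, to the nitrile carbon of a C-vinyl nitrile ylide, giving a 2-azatriene.

Start with the reactant, `C[C:9]#[N+:10][CH-:3][C:6](CC#N)=[C:1](C)[CH3:4]`, which has no net charge but carries two formal charges: plus on N10 and minus on C3, two atoms bonded to each other. N10 has a triple bond to C9, the nitrile carbon, which bears no hydrogen here and has a methyl group as its other partner. C3 bears one hydrogen and is joined to C6. C6 carries a cyanomethyl group and has a double bond to C1. C1 carries two methyl groups, and one of them is C4, with three hydrogens, H4 among them.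

Now the product, `[CH2:4]=[C:1](C)/[C:6](=[CH:3]\[N:10]=[CH:9]\C)CC#N`, an isomer of the reactant that carries no formal charges. C9 bears the former H4 beside its methyl group and has a double bond to N10. N10 has two neighbours, C9 and C3. C4 is a methylene end with two hydrogens. C4-C1 rises to a double bond, C6-C3 rises to a double bond, and C1-C6 drops to a single bond.

The geometries come from B3LYP-D3(BJ)/def2-SVP and stay the same at both levels; all energies are electronic energies in the gas phase; each reaction energy is taken between the reactant and the product, each at its lowest located minimum. This step's reaction energy is -21.1 kcal/mol at B3LYP-D3(BJ)/def2-SVP and -26.3 kcal/mol at ωB97M-V/def2-TZVP; the shift is -5.2 kcal/mol. Within the class, over 166 counted steps, the median shift is -4.0 kcal/mol and eight of ten fall between -5.5 kcal/mol and -2.6 kcal/mol; not among those counted, this step lies inside that span. As to a further step of the class, its reaction energy at B3LYP-D3(BJ)/def2-SVP less 4.0 kcal/mol stands for the one at ωB97M-V/def2-TZVP; 1.5 kcal/mol is the margin, that span's farthest reach from its median; that margin is on the change of level alone. On this step: -21.1 kcal/mol less 4.0 kcal/mol gives -25.1 kcal/mol; the calculation at ωB97M-V/def2-TZVP has -26.3 kcal/mol; the difference, 1.2 kcal/mol, is inside the margin; taken over unchanged, the value at B3LYP-D3(BJ)/def2-SVP would lie 5.2 kcal/mol from the one at ωB97M-V/def2-TZVP.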